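Student: How high is the barrier of this step, and what do all the different numbers for it mean?

Tutor: Take the drawing: `C[S@:9](=[O:5])[CH2:6][CH2:2]c1ccc(Br)cc1>>C[S:9][OH:5].Brc1ccc([CH:2]=[CH2:6])cc1`. S9 carries a methyl group and O5, and C6 links S9 to C2. C2 bears H2 and a phenyl ring with bromine in the para position. Reading across the arrow, H2-O5 forms. H2-C2 breaks, and C6-S9 breaks. C2-C6 rises to a double bond.

As drawn, from left to right, this step is a sulfoxide syn elimination.

From these structures one would expect the ring on C2 to help. The forecaster reasoned that C2 would gain double-bond character in the transition state and that the ring would stabilise it by conjugation. The forecaster thought that the para bromine would make H2 slightly more acidic and would lower the barrier a bit further. It judged the methyl group on S9 too small to impede the cyclic arrangement. The forecaster concluded that the barrier would lie somewhat below that of a simple dialkyl sulfoxide.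

For the whole step, the forecaster argued that the loss of H2-C2 and C6-S9 would be offset by the new pi bond in C2-C6 and by H2-O5. It reasoned that conjugation of the new alkene with the ring would help the product side. It also thought that giving up the sulfur-oxygen double-bond character would cost energy. The forecaster expected the products to lie slightly above the reactant in electronic energy.

Now for the energies. Unless something else is named, an energy here is an electronic energy at ωB97M-V/def2-TZVP on geometries from B3LYP-D3(BJ)/def2-SVP in the gas phase, and a barrier is counted from the reactant at its lowest located minimum.

Start from the bare electronic energy, where the step shows a barrier in electronic energy above the reactant at its lowest located minimum at ωB97M-V/def2-TZVP//B3LYP-D3(BJ)/def2-SVP in the gas phase that comes to 34.5 kcal/mol.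

The blind forecast of 26.0 kcal/mol for the barrier in electronic energy above the reactant at its lowest located minimum at ωB97M-V/def2-TZVP//B3LYP-D3(BJ)/def2-SVP in the gas phase lies 8.5 kcal/mol under the calculated value.

Zero-point energy is the energy of vibration that a molecule keeps even in its lowest vibrational state. With that term included, the step carries a barrier in electronic energy with zero-point energy above the reactant at its lowest located minimum at ωB97M-V/def2-TZVP//B3LYP-D3(BJ)/def2-SVP in the gas phase that comes to 30.3 kcal/mol. Enthalpy brings a barrier in enthalpy above the reactant at its lowest located minimum at ωB97M-V/def2-TZVP//B3LYP-D3(BJ)/def2-SVP in the gas phase that comes to 30.3 kcal/mol. Free energy brings a barrier in free energy (harmonic, 1 atm) above the reactant at its lowest located minimum at ωB97M-V/def2-TZVP//B3LYP-D3(BJ)/def2-SVP in the gas phase that comes to 30.1 kcal/mol. Treating the low modes after Grimme gives a barrier in free energy (low modes after Grimme, 1 atm) above the reactant at its lowest located minimum at ωB97M-V/def2-TZVP//B3LYP-D3(BJ)/def2-SVP in the gas phase that comes to 30.3 kcal/mol. Changing the standard state gives a barrier in free energy (harmonic, 1 M) above the reactant at its lowest located minimum at ωB97M-V/def2-TZVP//B3LYP-D3(BJ)/def2-SVP in the gas phase that comes to 30.1 kcal/mol and a barrier in free energy (low modes after Grimme, 1 M) above the reactant at its lowest located minimum at ωB97M-V/def2-TZVP//B3LYP-D3(BJ)/def2-SVP in the gas phase that comes to 30.3 kcal/mol.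

Back in electronic energy, the count can also start at the path's own end, with a barrier in electronic energy above the minimum at the reactant end of the path at ωB97M-V/def2-TZVP//B3LYP-D3(BJ)/def2-SVP in the gas phase that comes to 32.5 kcal/mol.

And where does the step lead? The path ends with a 10.4 kcal/mol reaction energy in electronic energy between the minima at the two ends of the path at ωB97M-V/def2-TZVP//B3LYP-D3(BJ)/def2-SVP in the gas phase. A second level gives a 0.7 kcal/mol reaction energy in electronic energy between the minima at the two ends of the path at B3LYP-D3(BJ)/def2-SVP in the gas phase. Full separation brings an 18.2 kcal/mol reaction energy in electronic energy between the separate, relaxed molecules of the two sides at ωB97M-V/def2-TZVP//B3LYP-D3(BJ)/def2-SVP in the gas phase.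

The blind forecast of 4.0 kcal/mol for the reaction energy in electronic energy between the separate, relaxed molecules of the two sides at ωB97M-V/def2-TZVP//B3LYP-D3(BJ)/def2-SVP in the gas phase lies 14.2 kcal/mol under the calculated value.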